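`Fc1cc(F)cc(S[C:3]([O:4][CH2:7][CH:1]=[CH2:6])=[S:2])c1`

Three heteroatoms sit on C3 in `Fc1cc(F)cc(S[C:3]([O:4][CH2:7][CH:1]=[CH2:6])=[S:2])c1>>Fc1cc(F)cc(S[C:3](=[O:4])[S:2][CH2:6][CH:1]=[CH2:7])c1`: S2 through a double bond, O4 through a single bond, and an unlabelled sulfur through a single bond. That unlabelled sulfur carries a phenyl ring with a fluorine at each of the two meta positions. O4 carries an allyl chain, in which C7 is a methylene joined to O4 and C1, C1 bears one hydrogen, and C6 is a terminal methylene double-bonded to C1. C7, C1 and C6 carry hydrogen and no other group. Counted from S2 to C6, the atoms S2, C3, O4, C7, C1 and C6 make an open chain of six, with the sulfur S2 at one end and the methylene C6 at the other. One molecule goes to one molecule in a single drawn step. S2-C6 forms and joins the two ends of that chain, and O4-C7 breaks at its middle. In the product, C3-O4 rises to a double bond, which makes C3 a carbonyl carbon, and S2-C3 drops to a single bond. C1-C6 drops to a single bond and C7-C1 rises to a double bond, leaving C7 as the terminal methylene.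

The numbers of 33 reactions of our own computing, each, as drawn, a [3,3] rearrangement of an O-allylic thiono compound to the S-allylic thiolo compound, drawn as one step, stand together on a card (a summary in numbers, counted over reactions of one class) of this reaction's class; without exception they start from an O-allyl xanthate whose allyl part bears no group; where a reaction has more than one path, the card counts the one that passes through a boat-shaped saddle point. A barrier counts from the minimum at the reactant end of the path; all energies are electronic, at ωB97M-V/def2-TZVP//B3LYP-D3(BJ)/def2-SVP in the gas phase. The card's barriers have a median of 30.0 kcal/mol; eight of ten lie between 27.8 kcal/mol and 31.2 kcal/mol. On its own members, one left out at a time, the card's estimate errs by 1.2 kcal/mol on the mean and stays within two kcal/mol for 85% of them. The card's estimate for this reaction, made without it, comes to 30.0 kcal/mol. The barrier that the calculation finds for this reaction is 29.1 kcal/mol. This reaction's barrier falls inside the span of eight of ten of the card's barriers. Estimate and calculation lie 0.9 kcal/mol apart, the estimate too high; on the mean the card errs by 1.2 kcal/mol, so this miss is the smaller. At the saddle point, for S2-C6 the card's middle eight tenths run from 2.58 Å to 2.69 Å, the card's estimate is 2.60 Å, the calculated length 2.66 Å; for O4-C7 the card's middle eight tenths run from 1.90 Å to 1.93 Å, the card's estimate is 1.90 Å, the calculated length 1.91 Å.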